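Here is the step as drawn: `O(C[CH:5]=[CH2:3])c1[c:8]c(OC(C)C)nc(c1)S(=O)(=O)c1ccccc1>>c1(S(=O)(c2nc(OC(C)C)[c:8]3c(c2)OC[C@@H:5]3[CH2:3])=O)ccccc1`. One bond has to form, C5-C8. C3-C5 drops to a single bond. No drawn bond breaks. The step is a closure of a five-membered ring by an aryl radical on an allyl group.

Now the surroundings. C8 is the radical carbon of the pyridine ring. Its two ring neighbours carry the isopropoxy group and the allyloxy oxygen. C5 is the inner alkene carbon, joined to the methylene carbon on that oxygen. C3 is the terminal alkene carbon. In the product it bears the unpaired electron, outside the new ring. The phenylsulfonyl group sits on a ring carbon next to the nitrogen.

Three questions are open. How long is C5-C8 in the transition state? How long is C3-C5 there? How large is the barrier, and where does the step finish?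

The double bond of the allyl group comes in with C3-C5 at 1.32 Å at the reactant end. The next picture has C5-C8 at 2.32 Å in the transition state, beside C3-C5 at 1.34 Å in the transition state. The closed ring has a C5-C8 separation of 1.52 Å at the path's product end, beside C3-C5 of length 1.49 Å at the path's end.

Energies come next. I work in the setting: gas-phase free energy (low modes treated after Grimme, at 298 K and 1 atm), with barriers counted from the path's first minimum. The source of both geometries and energies is a neural network potential named OrbMol v2. How high is the climb? The calculation shows a 2.2 kcal/mol barrier. I commit to that height. And the finish? The calculation closes the step with a -34.5 kcal/mol reaction energy between the minima at either end. The path was traced from one initial conformer. The potential mimics ωB97M-V in def2-TZVPD.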